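`CS[C:5](=[S:3])[O:2][C@@H:8](C)[CH3:4]`

Six atoms make up the ring in which everything happens: S3, C5, O2, C8, C4 and H4. In the starting material `CS[C:5](=[S:3])[O:2][C@@H:8](C)[CH3:4]` five of the six links of this ring are bonds. S3 is doubly bonded to C5, C5 carries O2, O2 is bonded to C8, C8 to the methyl carbon C4, and C4 holds H4. The sixth link, between H4 and S3, is the open one.

The products are `CS[C:5]([SH:3])=[O:2]` and `C[CH:8]=[CH2:4]`. Reading one side against the other gives the list of changes. H4-S3 forms. H4-C4 breaks. C8-O2 breaks. Around them the drawn double bonds move by one place: C4-C8 rises to a double bond, O2-C5 rises to a double bond, and C5-S3 drops to a single bond. The ring opens into two molecules, propene and a thiol acid fragment that keeps the methylthio group.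

Three questions are open. Do the three bonds that are made or broken change at once, or in some sequence? Where on the path does the transition state stand? How high is the barrier?

To follow the bonds a yardstick is needed: the bond orders are of Wiberg's kind, in the IAO basis and the charges are IAO charges. For the energies, energies are given in electronic energy at B3LYP-D3(BJ)/def2-SVP in the gas phase, unless something else is named, and a barrier is counted from the minimum at the reactant end of the path.

Begin on the reactant side and look at three things in the molecule: the distance from H4 to S3, the grip of C4 on H4, and the link from C8 to O2. The calculation gives the following state: 27% into the stretch of the path in which the bonds change, the electronic energy at B3LYP-D3(BJ)/def2-SVP in the gas phase stands at 25.5 kcal/mol above the minimum at the reactant end of the path; H4-S3 is 2.12 Å long (bond order 0.09), H4-C4 is 1.11 Å long (0.84), C8-O2 is 1.80 Å long (0.64).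

What is the sequence, then? The link between the isopropyl carbon and the oxygen stands against the transfer of the hydrogen. In the calculation, along the path C8-O2 changes before H4-S3, and likewise along the path C8-O2 changes before H4-C4. The midpoints of the changes give the positions: C8-O2 is half changed at 47% of the stretch of the path in which the bonds change, while H4-C4 is half changed at 69% of that stretch and H4-S3 is half changed at 71% of that stretch.

Does this sequence split the path into separate parts? According to the calculation, the path has a single stage.

Where is the top of the path? The calculation finds that the transition state comes at 64% of the stretch of the path in which the bonds change. At that place the hydrogen still has to be located between its two partners, and the calculated point shows it: 64% into the stretch of the path in which the bonds change, the electronic energy at B3LYP-D3(BJ)/def2-SVP in the gas phase stands at 34.4 kcal/mol above the minimum at the reactant end of the path; H4-S3 is 1.82 Å long (bond order 0.32), H4-C4 is 1.24 Å long (0.59), C8-O2 is 2.18 Å long (0.24).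

How high is the barrier? The path itself shows a 34.4 kcal/mol barrier in electronic energy above the minimum at the reactant end of the path at B3LYP-D3(BJ)/def2-SVP in the gas phase. A single-point energy on the same geometries gives a 41.9 kcal/mol barrier in electronic energy above the minimum at the reactant end of the path at M06-2X/def2-TZVP//B3LYP-D3(BJ)/def2-SVP in the gas phase.

What remains is the product side. There the things to look at are where H4 now sits and what distance separates C8 from O2, as the two fragments come apart. Close to the end of the changes the calculation gives this state: 96% into the stretch of the path in which the bonds change, the electronic energy at B3LYP-D3(BJ)/def2-SVP in the gas phase stands at 22.8 kcal/mol above the minimum at the reactant end of the path; H4-S3 is 1.37 Å long (bond order 0.87), H4-C4 is 1.85 Å long (0.09), C8-O2 is 2.38 Å long (0.04).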